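`CC1(C)C[C@H:6]2[C:7](=O)[O:8][C@@H:1]1[CH:5]=[CH:4]2>>O=[C:7]=[O:8].CC1(C)C[CH:6]=[CH:4][CH:5]=[CH:1]1`

`C[C@@]1(S(C)(=O)=O)C[C@H:6]2[C:7](=O)[O:8][C@@H:1]1[CH:5]=[CH:4]2>>O=[C:7]=[O:8].C[C@@]1(S(C)(=O)=O)C[CH:6]=[CH:4][CH:5]=[CH:1]1`

Each of the two reactions drawn here, read from left to right, is a retro-Diels-Alder loss of carbon dioxide from the bicyclic adduct of a 2-pyrone and an alkene.

The reacting core is common to the methyl member and the methylsulfonyl member: a bicyclic lactone with bridgeheads C1 and C6, joined by three bridges of two atoms each. One bridge is the lactone unit, with ring oxygen O8 on C1 and carbonyl carbon C7 on C6. The second is the alkene, with C5 on C1 and C4 on C6. The third is saturated: a quaternary carbon on C1 and a methylene group on C6. Every ring of this skeleton has six members. In both reactions C6-C7 and C1-O8 break, and no new connection between atoms forms. C6-C4 and C5-C1 each rise to a double bond, C4-C5 drops to a single bond, and O8-C7 rises to a double bond. The one changed group stands on the quaternary carbon, next to C1, and no bond of that carbon changes as drawn. In the methyl member this carbon bears two methyl groups; in the methylsulfonyl member, one methyl group and one methylsulfonyl group. The products are carbon dioxide and a cyclohexadiene that keeps the quaternary carbon and its two substituents.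

Both members' barriers are counted from the reactant at its lowest located minimum; gaps of 1.0 kcal/mol or less are left uncalled; both kinds of energy rest on the geometries computed at B3LYP-D3(BJ)/def2-SVP, and the harmonic frequencies are computed there too; all barriers here come from one level, B3LYP-D3(BJ)/def2-SVP, in the gas phase; 298.15 K and 1 atm, ideal gas, are the conditions of the free energies.

For the methyl member the barrier in electronic energy is 32.1 kcal/mol, for the methylsulfonyl member it is 31.3 kcal/mol: the two lie 0.8 kcal/mol apart, too close to call.

In free energy the calculation gives 29.1 kcal/mol for the methyl member and 28.0 kcal/mol for the methylsulfonyl member; the methylsulfonyl member's is the lower by 1.1 kcal/mol.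

The methyl member's barrier moves by -3.0 kcal/mol from electronic energy to free energy, the methylsulfonyl member's by -3.3 kcal/mol; the gap, the methylsulfonyl member's barrier less the methyl member's, goes from -0.8 kcal/mol to -1.1 kcal/mol: a move of 0.3 kcal/mol.

For the 115 pairs counted in this class, which 117 reactions make up, the same change of the kind of energy moves a barrier by 3.1 kcal/mol in the median and a pair's gap by 0.2 kcal/mol, sizes without sign; eight of ten gaps move by 0.3 kcal/mol or less; of the 26 pairs with a called gap in electronic energy the order is the same in free energy for 21, the other way round for none and too close to call for 5; the class's count takes in this pair too.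

With a further pair of the class in view, the gap in electronic energy stands for the gap in free energy, give or take 0.3 kcal/mol in eight cases of ten; a single barrier is another matter: its median move, 3.1 kcal/mol, is at least twice the gap's, 0.2 kcal/mol; what is counted is what the change of the kind of energy does to a pair's gap, not the error of the harmonic treatment.

Worked on this pair: a move of 0.3 kcal/mol, within the allowance of 0.3 kcal/mol; and an order that cannot be called in electronic energy is called in free energy: the lower barrier is the methylsulfonyl member's.

How often such an estimate holds was counted on some computed cases of the class; for further cases it may hold less often.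

Outside that comparison, on the same geometries, the more reliable ωB97M-V/def2-TZVP gives electronic barriers of 39.1 kcal/mol for the methyl member and 39.0 kcal/mol for the methylsulfonyl member.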